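The groups on and next to the reacting atoms can be read from the drawing: `C[C:8](=O)[C@@:2]1(C)[CH:9]=[CH:6][C:7](c2ccco2)=[CH:1]1>>C[C:8](=O)[C@H:1]1[C:2](C)=[CH:9][CH:6]=[C:7]1c1ccco1`. The step drawn here, read from left to right, is a [1,5]-sigmatropic shift of an acyl group around a cyclopentadiene ring. The reactant has a ring of five carbons, which run C2, C9, C6, C7 and C1 in turn. C2 is the one saturated carbon of this ring. It carries a methyl group and an acetyl group, the latter attached through its carbonyl carbon C8, and the drawing gives C2 a defined configuration. It bears no hydrogen. Its two ring neighbours are C1 and C9, and each of these carries one hydrogen, as does C6. The ring double bonds of the reactant are C1-C7 and C6-C9, with C7 as the ring carbon that carries a furan ring, attached through the furan carbon next to the furan oxygen. C1 therefore stands between the acetyl-bearing carbon C2 and the furan-bearing carbon C7.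

One sigma bond breaks and one forms: C8-C2 breaks, and C8-C1 forms. C8 keeps its methyl group and its oxygen. In the same step, C2-C9 rises to a double bond and C7-C6 rises to a double bond, while C1-C7 drops to a single bond and C6-C9 drops to a single bond. The saturated ring carbon of the product is C1, which now bears the acetyl group and its hydrogen and has the defined configuration in the drawing. C2 now bears the methyl group as its one substituent, and the new ring double bonds end at C2 and at the furan-bearing C7.

In this class one molecule passes through the saddle point; level, geometries and harmonic frequencies: B3LYP-D3(BJ)/def2-SVP, gas phase; both barriers count from the reactant at its lowest located minimum. Vibrations keep half a quantum each even at absolute zero: the zero-point energy; its change on the way to the saddle point goes into the barrier. A correction of -0.9 kcal/mol leads from 18.3 kcal/mol in electronic energy to 17.4 kcal/mol with zero-point energy. 145 reactions of the class are counted: their median correction is -1.0 kcal/mol, and four of five run from -1.5 kcal/mol to -0.8 kcal/mol. Taking 1.0 kcal/mol off the electronic barrier of each of these reactions gave the one with zero-point energy to within 0.5 kcal/mol in at least four cases in five: the margin to keep. Here: 17.3 kcal/mol with the median correction, 17.4 kcal/mol by the calculation: 0.1 kcal/mol apart, inside the margin.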